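`Cl[C:3]#[N+:5][N-:9]c1ccccc1.C[CH:7]=[CH2:6]`

Two bonds have to be made: C3-C6 forms and N9-C7 forms. That is my starting list. Now I look at what I am joining.

One partner is `Cl[C:3]#[N+:5][N-:9]c1ccccc1`. I read it atom by atom. C3 carries the chlorine and is drawn with a triple bond to N5. N5 bears the formal positive charge. N9 bears the formal negative charge and holds the phenyl ring. The chain C3, N5, N9 is my three-atom unit.

The other partner is `C[CH:7]=[CH2:6]`. C6 is the methylene end. C7 carries the methyl group. The two are drawn with a double bond.

The product is `C[C@H:7]1[N:9](c2ccccc2)[N:5]=[C:3](Cl)[CH2:6]1`. I check the connections. C3 is now joined to C6. N9 is now joined to C7. So a ring closes through C3, N5, N9, C7 and C6, five atoms as drawn. The methyl-bearing carbon ends up beside the nitrogen with the phenyl group. The methylene carbon ends up beside the carbon with the chlorine.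

What else shifts in the drawing? C3-N5 drops to a double bond. C6-C7 drops to a single bond. No bond on my list breaks outright.

I fix my questions. How many stages does the path have? Where on it does the transition state lie? How high is the barrier? How long are C3-C6 and N9-C7 at the top, and how long are they near the product end? At which place on the path does each of them reach the midpoint of its change?

I need conventions, then I walk. For energies, the level is B3LYP-D3(BJ)/def2-SVP in the gas phase and the energies are given in electronic energy, unless something else is named; a barrier is counted from the complex of the two partners. For the bonding measures, by bond order is meant the Wiberg bond order in the IAO basis, by charge the IAO charge.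

I take the stages as my opening question. In the calculation, the path has a single stage. There is no intermediate for me to draw.

Next I locate the top. I want the two gaps between the partners there, and the energy. At the saddle point, 28% into the stretch of the path in which the bonds change, the electronic energy at B3LYP-D3(BJ)/def2-SVP in the gas phase stands at 4.3 kcal/mol above the complex of the two partners; C3-C6 is 2.38 Å long (bond order 0.21), N9-C7 is 2.59 Å long (0.14). The reacting atoms form a ring of five atoms there. As for its position, judged by how far the bond changes have come, the transition state is early.

Now the height, stated as a barrier. The path's own level yields a 4.3 kcal/mol barrier in electronic energy above the complex of the two partners at B3LYP-D3(BJ)/def2-SVP in the gas phase. A second energy on the same geometry comes out as a 7.2 kcal/mol barrier in electronic energy above the complex of the two partners at ωB97M-V/def2-TZVP//B3LYP-D3(BJ)/def2-SVP in the gas phase.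

I move past the top and watch each new bond on its own. For the carbon-carbon contact, C3-C6 reaches half of its change at 47% of the stretch of the path in which the bonds change. For the nitrogen-carbon contact, N9-C7 reaches half of its change at 60% of that stretch.

One thing is left to inspect. I go to the product end and look at the same two distances, their bond orders and the energy of the closing ring. There, 97% into the stretch of the path in which the bonds change, the electronic energy at B3LYP-D3(BJ)/def2-SVP in the gas phase stands at 45.6 kcal/mol below the complex of the two partners; C3-C6 is 1.53 Å long (bond order 0.98), N9-C7 is 1.72 Å long (0.84).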